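`N#C[C:1]1=[CH:9][CH2:10][S:7](=O)(=O)[CH2:5][CH:4]=[CH:2]1`

What exactly changes in this ring when its sulfur leaves, and what stands on each side of the step?

Start with what sits at the reacting atoms: S7 carries two oxygens, and its two ring neighbours, C5 and C10, are methylene carbons, each with two hydrogens. The step as drawn is `N#C[C:1]1=[CH:9][CH2:10][S:7](=O)(=O)[CH2:5][CH:4]=[CH:2]1>>N#C/[C:1]([CH:9]=[CH2:10])=[CH:2]/[CH:4]=[CH2:5].O=[S:7]=O`. As drawn, from left to right, this step is a cheletropic loss of sulfur dioxide from a 2,7-dihydrothiepine 1,1-dioxide to a hexa-1,3,5-triene whose middle double bond is cis along the chain.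

The reactant is a single seven-membered ring of six carbons and one sulfur. The cyano group stands on C1, which is double-bonded to C9, and C9 is the neighbour of C10. C5 is joined to C4, C4 is double-bonded to C2, and C2 is joined to C1. On the product side stand two separate molecules: an open chain of six carbons bearing the cyano group, and sulfur dioxide, made up of S7 and the two oxygens. C10-S7 breaks and C5-S7 breaks. No bond appears between atoms that were unbonded in the ring. C10-C9, C1-C2 and C4-C5 each rise to a double bond, while C9-C1 and C2-C4 each drop to a single bond. The chain runs C10, C9, C1, C2, C4, C5, with a methylene end at C10 and another at C5.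

The comparison is of electronic energies in the gas phase; only the level of the energy changes: the geometries are those of B3LYP-D3(BJ)/def2-SVP; a reaction energy is the difference between the separate, relaxed molecules of the two sides. For this step the calculation gives a reaction energy of 8.8 kcal/mol at B3LYP-D3(BJ)/def2-SVP and of 12.4 kcal/mol at B3LYP-D3(BJ)/def2-TZVP, a shift of +3.6 kcal/mol. In this class, with 137 steps counted, the median shift is +3.2 kcal/mol and eight of ten fall between +1.7 kcal/mol and +3.9 kcal/mol; among those counted, this step lies inside that span. With a further step of this class in hand, the reaction energy at B3LYP-D3(BJ)/def2-TZVP is estimated as the one at B3LYP-D3(BJ)/def2-SVP plus 3.2 kcal/mol; the margin is 1.5 kcal/mol (how far the span above reaches from its median); the margin tells how well the one level can stand in for the other in this class, not how accurate either is. On this step: 8.8 kcal/mol plus 3.2 kcal/mol gives 12.0 kcal/mol, where B3LYP-D3(BJ)/def2-TZVP gives 12.4 kcal/mol, 0.4 kcal/mol away, inside the margin.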